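`C[C@]1(CC#N)[NH:4][CH2:9]1`

N4-H9 and C9-H9 are the two bonds to settle in `C[C@]1(CC#N)[NH:4][CH2:9]1>>C[C@]1(CC#N)[NH2+:4][CH-:9]1`: which is made, and which is broken?

In this step, as in every member of its class, a hydrogen-nitrogen bond forms and a carbon-hydrogen bond breaks; the members are steps that start from one molecule, all from two public data sets and recomputed here. The class takes in which changing bonds share an atom and leaves out all else in a structure; in size the members go up to 9 non-hydrogen atoms.

What is the reactant? It is a neutral molecule built on a three-membered ring of N4, C9 and one further carbon. That carbon carries a methyl group and a cyanomethyl group and is a stereocentre as drawn.

What sits at the reacting atoms? N4 carries one hydrogen besides its two ring bonds. C9 is a ring methylene carbon with two hydrogens, and H9 is one of them. C9 and N4 are bonded directly to each other in the ring.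

Which atoms exchange H9? The N4-H9 bond forms and the C9-H9 bond breaks, and H9 passes from C9 to N4, its ring neighbour.

What is new in the product? N4 now bears two hydrogens and a formal positive charge, C9 one hydrogen and a formal negative charge. The two formal charges cancel, leaving the molecule neutral.

Measured from the minimum at the reactant end of the path, the two barriers share one level, B3LYP-D3(BJ)/def2-SVP in the gas phase, which also gave geometries and harmonic frequencies; in this class one molecule passes through the saddle point. No vibration is ever at rest; what all of them keep at absolute zero is the zero-point energy, and its change enters the barrier. This step's barrier: 68.3 kcal/mol in electronic energy, 64.7 kcal/mol with zero-point energy; the correction is -3.6 kcal/mol. 197 steps of the class are counted: their median correction is -3.7 kcal/mol, and four of five run from -4.3 kcal/mol to -3.2 kcal/mol; this step's correction lies inside that range. An estimate for a further step of the class: its electronic barrier with 3.7 kcal/mol taken off, give or take 0.6 kcal/mol; at least four counted steps in five bear that out. The rule's answer for this step is 64.6 kcal/mol, the calculated barrier 64.7 kcal/mol; they part by 0.1 kcal/mol: inside the margin.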